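`FC(F)[C:9]1=[C:4](C(F)(F)F)[O:7][C:3](=[O:5])[C:1]1=[O:8]`

A difluoromethyl group stands on C9 and a trifluoromethyl group on C4, the two ends of the carbon-carbon double bond in the ring of the reactant, in the reaction `FC(F)[C:9]1=[C:4](C(F)(F)F)[O:7][C:3](=[O:5])[C:1]1=[O:8]>>[O+:5]#[C-:3].FC(F)[C:9]([C:4](C(F)(F)F)=[O:7])=[C:1]=[O:8]`. The step drawn here, read from left to right, is a loss of carbon monoxide from a furan-2,3-dione to an alpha-oxoketene. The reactant, `[O:5]=[C:3]1[O:7][C:4](C(F)(F)F)=[C:9](C(F)F)[C:1]1=[O:8]`, is a five-membered ring of four carbons and one oxygen. Going round it, C9 is bonded to C4, C4 to the ring oxygen O7, O7 to C3, C3 to C1, and C1 back to C9. C3 and C1 are neighbouring carbonyl carbons: C3 carries O5 and is also bound to O7, while C1 carries O8 and is also bound to C9. Neither of these two carbons bears a substituent. Each fluorinated group is attached through its own carbon; the difluoromethyl carbon bears two fluorines and one hydrogen, and the trifluoromethyl carbon bears three fluorines. Neither group has a bond that changes between the two sides of the reaction. Two bonds break, O7-C3 and C3-C1, and both end at C3. No bond forms between atoms that were apart in the reactant, and neither product contains a ring. One molecule gives two. C3 and O5 make up carbon monoxide, `[C-:3]#[O+:5]`, and C3-O5 rises to a triple bond. The other product is the open chain `[O:8]=[C:1]=[C:9]([C:4](=[O:7])C(F)(F)F)C(F)F`. In it, C1-C9 rises to a double bond, C9-C4 drops to a single bond, and O7-C4 rises to a double bond. C1 now bears double bonds to both O8 and C9, and C9 bears the difluoromethyl group and C4. C4 is a ketone carbon that carries O7 and the trifluoromethyl group, and O7 is bonded to C4 alone. Both barriers count from the reactant at its lowest located minimum, at B3LYP-D3(BJ)/def2-SVP in the gas phase, with geometries and harmonic frequencies of that level; in this class one molecule passes through the saddle point. Vibrations keep half a quantum each even at absolute zero: the zero-point energy; its change on the way to the saddle point goes into the barrier. This reaction's barrier: 24.7 kcal/mol in electronic energy, 22.1 kcal/mol with zero-point energy; the correction is -2.6 kcal/mol. Four in five of 313 counted reactions of the class show a correction from -3.0 kcal/mol to -2.5 kcal/mol, median -2.8 kcal/mol. What to try on a further reaction of the class: take off 2.8 kcal/mol, allow a margin of 0.3 kcal/mol; at least four cases in five stayed inside that. Here: 21.9 kcal/mol with the median correction, 22.1 kcal/mol by the calculation: 0.2 kcal/mol apart, inside the margin.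

How often such an estimate holds was counted on some computed cases of the class; for further cases it may hold less often.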